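How high is the barrier of this step, and what does its transition state look like?

Let us begin with what the forecaster could see, and what it could not. It could see the structures, the bonds that change, the level, the medium and the question. It could see no number of the calculation. You can stand in the same place, so look at the step as drawn: `CCC(=O)[C:8]([CH2:7][CH2:6][CH:9]=[CH2:3])=[CH2:5]>>CCC(=O)[C:8](=[CH2:7])[CH2:5][CH2:3][CH:9]=[CH2:6]`. Written without labels, each side is `C=CCCC(=C)C(=O)CC`.

Now read the labelled reactant slowly. C3 is a methylene end with a double bond to C9, and C5 is a methylene end with a double bond to C8. C6 and C7 are the two carbons of the chain between C9 and C8, joined by a single bond. The propanoyl group stands on C8. Across the arrow, C3-C5 forms and C6-C7 breaks. In the same step, C3-C9 and C8-C5 each drop to a single bond, while C9-C6 and C7-C8 each rise to a double bond. The atoms C3, C9, C6, C7, C8 and C5 are the ones that take part. The step drawn here, read from left to right, is a Cope rearrangement.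

From there the forecaster went on by reasoning alone. The forecaster reasoned that the product was the reactant with its labels moved. The forecaster concluded that the two partial bonds must be equal in length and the transition state central. The forecaster judged that a boat arrangement would cost more than the chair alternative. The forecaster thought the carbonyl on C8 could spread the partial radical character at that carbon. That should bring the barrier below that of the parent boat. The same carbonyl should also draw the two allyl halves closer, and the forecaster pictured partial bonds tighter than in the parent boat but looser than in a chair.

Now we can go to the calculation, one item at a time. Its saddle point carries a single imaginary frequency of 516i cm-1. The path runs in one stage. The six ring atoms lie there roughly as in the boat form of cyclohexane.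

Begin with the bond that forms. The product end has C3-C5 at 1.55 Å at the product end of the path, and the saddle point has C3-C5 at 2.14 Å at the transition state. The forecast of 2.12 Å for C3-C5 is 0.02 Å shorter than the calculated value and counts as a hit.

Then take the bond that breaks. The reactant end has C6-C7 at 1.55 Å at the reactant end of the path, and the saddle point has C6-C7 at 2.16 Å at the transition state. The forecast of 2.12 Å for C6-C7 is 0.04 Å shorter than the calculated value and counts as a hit. Side by side, C3-C5 at the transition state, 2.14 Å, and C6-C7, 2.16 Å, are about the same.

Lengths tell only part of the story, so we also want bond orders. For these, by bond order is meant the Wiberg bond order in the IAO basis, by charge the IAO charge, at B3LYP-D3(BJ)/def2-SVP. The saddle point shows a bond order of 0.45 for C3-C5 at the transition state and a bond order of 0.42 for C6-C7. The bonds at C9 show a bond order of 1.47 for C9-C6 and a bond order of 1.44 for C3-C9. The bonds at C8 show a bond order of 1.41 for C7-C8 and a bond order of 1.39 for C8-C5. Next, ask how far each bond has come: C3-C5 has made 46% of its change in bond order, and C6-C7 has made 57% of its change in bond order. Over the pair, the two forming and breaking bonds have made 51% of their change in bond order on average, and the calculation assigns a synchronicity of 0.89 at the transition state. Turning to the look of the transition state, the blind forecast that the transition state would be central holds: this is a central transition state.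

That leaves the height of the climb. Barriers are counted from the minimum at the reactant end of the path; unless something else is named they are given in enthalpy, in the gas phase, at B3LYP-D3(BJ)/def2-TZVP//B3LYP-D3(BJ)/def2-SVP. Consider the surroundings of the molecule for a moment. Going from the gas phase to the SMD (solvation model based on density) continuum model of acetonitrile at B3LYP-D3(BJ)/def2-SVP, in electronic energy, lowers the barrier, counted from the reactant at its lowest located minimum, by 1.1 kcal/mol. Going from the gas phase to the SMD (solvation model based on density) continuum model of toluene at B3LYP-D3(BJ)/def2-SVP, in electronic energy, moves the barrier, counted from the reactant at its lowest located minimum, by 0.5 kcal/mol, which counts as about the same.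

Finally, compare the methods on one and the same geometry: the barrier in enthalpy above the minimum at the reactant end of the path in the gas phase, always with the saddle point and the minima on both sides as optimised at B3LYP-D3(BJ)/def2-SVP, comes to 37.2 kcal/mol at B3LYP-D3(BJ)/def2-SVP, 41.7 kcal/mol at M06-2X/6-31G(d), 43.2 kcal/mol at ωB97M-V/def2-TZVP, 43.2 kcal/mol at ωB97X-D/6-311+G(d,p) and 36.3 kcal/mol at B3LYP-D3(BJ)/def2-TZVP. The blind forecast of 38.0 kcal/mol for the barrier in enthalpy above the minimum at the reactant end of the path at B3LYP-D3(BJ)/def2-TZVP//B3LYP-D3(BJ)/def2-SVP in the gas phase lies 1.7 kcal/mol over the calculated value and counts as a hit.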